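`F[C:4]F.C1CC[C:2](C2OCCO2)=[CH:7]C1`

Take C4-C7, C4-C2 and C7-C2: which of these have to be made, and which has to be broken, in `F[C:4]F.C1CC[C:2](C2OCCO2)=[CH:7]C1>>F[C:4]1(F)[C@H:7]2CCCC[C@@:2]12C1OCCO1`? As drawn, from left to right, this step is an addition of a singlet carbene to an alkene (cyclopropanation).

Start on the left of the arrow. What is the small partner? It is difluorocarbene, with C4 as its carbon, two-coordinate and neutral as drawn. The large partner is a cyclohexene, and its ring double bond joins C2 and C7. What sits on these two atoms? C7 carries one hydrogen atom. C2 carries a substituent: a five-membered ring of three carbon and two oxygen atoms, attached through the carbon between the two oxygens.

On the right of the arrow stands one molecule. C4-C7 forms and C4-C2 forms, two new bonds, both at C4, and C4 now has four bonds. C7-C2 drops to a single bond and becomes the third side of a three-membered ring of C4, C7 and C2. What is gone, then? One of the two bonds between C7 and C2. The new three-membered ring shares C7-C2 with the six-membered ring. In the product as drawn, C7 and C2 are stereocentres, each with a defined configuration.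

A reaction energy here is the product side's energy less the reactant side's, taken between the separate, relaxed molecules of the two sides; geometries, harmonic frequencies and energies are all computed at B3LYP-D3(BJ)/def2-SVP in the gas phase; the class is one in which two molecules become one; free energies are for ideal gases at 298.15 K, each species at 1 atm. This step has an electronic reaction energy of -54.9 kcal/mol; in free energy it stands at -37.9 kcal/mol: a correction of +17.0 kcal/mol. By itself the entropy term is +13.8 kcal/mol: of two molecules' translation and rotation only one molecule's is left in the product; the rest of the correction, +3.2 kcal/mol, is zero-point energy and thermal enthalpy. For the 22,021 computed steps of whatever class in which two molecules become one, the largest with 28 non-hydrogen atoms, the corrections have their median at +18.1 kcal/mol; +16.1 kcal/mol to +19.7 kcal/mol holds four in five; for a step whose class is not counted, that gives: electronic reaction energy plus 18.1 kcal/mol, margin 2.0 kcal/mol. That margin comes from the classes counted, most of them cycloadditions, and does not hold for every class: many steps that join two molecules add only about 15 kcal/mol. In this one class 134 steps are counted: median correction +16.7 kcal/mol, four fifths of them between +16.1 kcal/mol and +17.2 kcal/mol; this step's own correction lies inside that range. To estimate the reaction energy in free energy of a further step of this class, add 16.7 kcal/mol to its electronic reaction energy and allow 0.6 kcal/mol (how far that range reaches from its median); what the margin covers is the correction's spread, not the error of a reaction energy. Here the rule by the count of molecules yields -36.8 kcal/mol and the calculation -37.9 kcal/mol: a gap of 1.1 kcal/mol, inside that rule's margin of 2.0 kcal/mol. By the class's median, -54.9 kcal/mol plus 16.7 kcal/mol, the estimate for this step is -38.2 kcal/mol: a gap of 0.3 kcal/mol to the computed -37.9 kcal/mol, inside the class's margin of 0.6 kcal/mol; of the two the class's rule lands nearer.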